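What has to happen to the atoms in `COC(=O)C[C:3]#[N+:9][S-:2].C1C[C:1](=[O:4])CCO1>>COC(=O)C[C:3]1=[N:9][S:2][O:4][C:1]12CCOCC2`, and how high is the barrier?

Two bonds have to be made: C3-C1, from the carbon end of the nitrile sulfide to the carbonyl carbon, and S2-O4, from its sulfur end to the carbonyl oxygen. C1-O4 drops to a single bond, and C3-N9 is drawn triple on the left and double on the right.

As drawn, from left to right, this step is a 1,3-dipolar cycloaddition of a nitrile sulfide to a carbonyl group. This way round is one of two ways in which these two partners could add; calculation alone does not settle which way such partners take in an experiment.

The nitrile sulfide is a short chain: a methyl ester group, a methylene carbon, then C3, bonded on to N9, which carries S2. N9 bears a positive formal charge and S2 a negative one. The partner is a six-membered cyclic ketone with C1 as its carbonyl carbon and O4 as its carbonyl oxygen. An ether oxygen stands in the ring opposite C1, and two ring methylene groups sit on C1. The product `COC(=O)C[C:3]1=[N:9][S:2][O:4][C:1]12CCOCC2` is a neutral molecule with a new five-membered ring made of C3, N9, S2, O4 and C1. C1 belongs to both this ring and the six-membered ring, and it now has four single bonds, to C3, to O4 and to the two ring methylene carbons. C3 carries the methylene carbon with the ester group.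

All barriers rest on electronic energies from B3LYP-D3(BJ)/def2-SVP; the zero of every barrier is the separated molecules; no structure was relaxed in a solvent model: each such model acts on the gas-phase geometries as they are. For this step the calculation gives a barrier of 15.3 kcal/mol in the gas phase and of 20.0 kcal/mol in a conductor-like polarizable continuum model of acetonitrile; the shift with the change of medium is +4.7 kcal/mol. Across the 52 steps counted in this class, the shifts centre on a median of +3.8 kcal/mol, with eight of ten inside +2.1 kcal/mol to +5.3 kcal/mol; this step, itself not counted, lies within that span. If a further step of this class is in question, add 3.8 kcal/mol to its barrier in the gas phase to estimate the one in the conductor-like model of acetonitrile; the margin on that is 1.7 kcal/mol (so far does the span reach from its median); the margin tells how well the one medium's barrier can stand in for the other's, nothing on the continuum model's accuracy. Carried out on this step, the rule gives 15.3 kcal/mol plus 3.8 kcal/mol, that is 19.1 kcal/mol; computed in the conductor-like model of acetonitrile, the barrier is 20.0 kcal/mol, and that leaves 0.9 kcal/mol, inside the margin; had nothing been added, 4.7 kcal/mol would lie between the two.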